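The structures in `[CH:4]#[N+:2][O-:9].FC(F)(F)Oc1ccc([C:5]#[N:1])cc1>>FC(F)(F)Oc1ccc(-[c:5]2[o:9][n:2][cH:4][n:1]2)cc1` tell what sits on and next to the reacting atoms. In the nitrile oxide `[CH:4]#[N+:2][O-:9]`, the carbon C4 bears one hydrogen and is joined by a triple bond to N2, which in turn bears O9; N2 carries the formal positive charge and O9 the formal negative charge. In the nitrile `[N:1]#[C:5]c1ccc(OC(F)(F)F)cc1`, the carbon C5 is joined by a triple bond to N1, a terminal nitrogen with no substituent, and on its other side C5 bears a benzene ring. That ring carries a trifluoromethoxy group para to C5. Neither the benzene ring nor the trifluoromethoxy group holds a labelled atom, and their bonds are the same on both sides of the arrow.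

The step drawn here, read from left to right, is a 1,3-dipolar cycloaddition of a nitrile oxide to a nitrile.

Two bonds form. C4-N1 joins the carbon of the nitrile oxide to the nitrogen of the nitrile, and O9-C5 joins the oxygen of the nitrile oxide to the carbon of the nitrile. The oxygen end of the one partner thus meets the carbon that bears the benzene ring, and the hydrogen-bearing carbon meets the terminal nitrogen. N2 takes on no new partner and stays bonded to C4 and O9. C4-N2 drops from a triple to a double bond, and N1-C5 likewise drops from a triple to a double bond. At the saddle point of the calculation, the reacting atoms C4, N2, O9, C5 and N1 form a ring of five atoms.

The product has a new five-membered ring, closed by C4-N1 and O9-C5, and carries no formal charges; C4 still bears its hydrogen, and C5 still bears the benzene ring with its trifluoromethoxy group.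

In this class two molecules meet at the saddle point; level, geometries and harmonic frequencies: B3LYP-D3(BJ)/def2-SVP; ideal gases, 298.15 K, 1 atm each; barriers count from the separated molecules. From electronic to Gibbs free energy a barrier adds three changes: zero-point energy, thermal enthalpy, and entropy times minus the temperature. The barrier goes from 11.8 kcal/mol in electronic energy to 23.9 kcal/mol in free energy: by +12.1 kcal/mol. Two molecules become one unit at the saddle point, so free motion turns into vibration: the entropy term alone comes to +11.7 kcal/mol. 56 reactions of the class are counted: their median correction is +12.7 kcal/mol, and four of five run from +11.7 kcal/mol to +13.6 kcal/mol; here it lies inside that range. Adding 12.7 kcal/mol to the electronic barrier of each of these reactions gave the one in free energy to within 1.0 kcal/mol in at least four cases in five: the margin to keep. This reaction's own sum, 24.5 kcal/mol, misses the computed 23.9 kcal/mol by 0.6 kcal/mol: inside the margin.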